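Read off the structures as drawn, the tert-butoxy member is `CC(C)(C)Oc1ccc(-[c:3]2[n:5][s:2][c:6](=O)[o:7]2)o1` and the 3,5-difluorophenyl member is `O=[c:6]1[o:7][c:3](-c2ccc(-c3cc(F)cc(F)c3)o2)[n:5][s:2]1`. In both, a furan ring stands on C3, and C6 carries the exocyclic carbonyl oxygen. The step, labelled on the tert-butoxy member, is `CC(C)(C)Oc1ccc(-[c:3]2[n:5][s:2][c:6](=O)[o:7]2)o1>>CC(C)(C)Oc1ccc([C:3]#[N+:5][S-:2])o1.O=[C:6]=[O:7]`, and the same labels serve the other member. Two bonds break, C3-O7 and S2-C6. Carbon dioxide leaves with C6 and O7, while C3, N5 and S2 stay on the furan as a chain.

The two members differ in one group. It stands on the furan carbon across the ring oxygen from the carbon bonded to C3. It is bonded to no atom that gains or loses a bond, and the nearest reacting atom, C3, lies on the other side of the furan.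

The forecaster reasoned that the transition state would already carry an electron-poor carbon at C3. It reasoned that a group pushing electron density through the furan into C3 would stabilize the transition state more than the closed reactant. The forecaster judged the tert-butoxy group a strong donor conjugated through the furan to C3. It judged the 3,5-difluorophenyl group a weak acceptor that should offer C3 scant help. It reasoned that passage through a whole furan ring would attenuate either effect. The forecaster expected the tert-butoxy member to have the lower barrier, with the gap kept down by that attenuation.

What follows is electronic energy at ωB97M-V/def2-TZVP on geometries from B3LYP-D3(BJ)/def2-SVP in the gas phase wherever nothing else is named, with each barrier counted from the reactant at its lowest located minimum. On the direction of the effect, the blind forecast that the tert-butoxy member would have the lower barrier holds: the barrier in electronic energy above the reactant at its lowest located minimum at ωB97M-V/def2-TZVP//B3LYP-D3(BJ)/def2-SVP in the gas phase for the tert-butoxy member, 38.8 kcal/mol, is lower than that for the 3,5-difluorophenyl member, 43.9 kcal/mol. The blind forecast of 1.5 kcal/mol for the gap by which the tert-butoxy member would lie below the other, both barriers taken in electronic energy above the reactant at its lowest located minimum at ωB97M-V/def2-TZVP//B3LYP-D3(BJ)/def2-SVP in the gas phase, came out 3.6 kcal/mol too small. In the calculation, the barrier in electronic energy above the reactant at its lowest located minimum at ωB97M-V/def2-TZVP//B3LYP-D3(BJ)/def2-SVP in the gas phase of the tert-butoxy member lies 5.1 kcal/mol below that of the 3,5-difluorophenyl member.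

Now the two transition states, bond by bond. By bond order is meant the Wiberg bond order in the IAO basis, at B3LYP-D3(BJ)/def2-SVP. The furan leads from the changed group to C3. The bond to ask about next is C3-O7. C3-O7 is further along than S2-C6 at the transition state of the tert-butoxy member, and C3-O7 is further along than S2-C6 at the transition state of the 3,5-difluorophenyl member. Across the pair, the two members are about the same in the mean share of their change in bond order that the two breaking bonds have made and the share of its change in bond order that C3-O7 has made, all at the transition state.

The other breaking bond, S2-C6, joins two atoms that have no bond to C3. For this bond the calculation finds that the share of its change in bond order that S2-C6 has made at the transition state of the tert-butoxy member, 41%, is smaller than that at the transition state of the 3,5-difluorophenyl member, 52%. On how evenly the two breaking bonds change, the synchronicity at the transition state of the 3,5-difluorophenyl member, 0.83, is larger than that at the transition state of the tert-butoxy member, 0.71. The step ends on the product side, where the reaction energy in electronic energy between the separate, relaxed molecules of the two sides at ωB97M-V/def2-TZVP//B3LYP-D3(BJ)/def2-SVP in the gas phase for the 3,5-difluorophenyl member, 22.2 kcal/mol, and that for the tert-butoxy member, 21.8 kcal/mol, are about the same. The geometry optimisation itself also yields barriers, and the barrier in electronic energy above the reactant at its lowest located minimum at B3LYP-D3(BJ)/def2-SVP in the gas phase for the tert-butoxy member, 32.1 kcal/mol, is lower than that for the 3,5-difluorophenyl member, 35.4 kcal/mol.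

Does the progress of S2-C6 at the transition state go along with the barrier here?

In this pair the lower barrier in electronic energy above the reactant at its lowest located minimum at ωB97M-V/def2-TZVP//B3LYP-D3(BJ)/def2-SVP in the gas phase goes with the smaller share of its change in bond order that S2-C6 has made at the transition state.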